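`C[CH:3]=[N+:7]=[N-:8].COC[CH:2]=[CH2:9]`

Notes to self on the diazo plus alkene ring closure. Bonds to make: C3-C2 forms, and N8-C9 forms. No bond is marked as breaking. The drawing also shows C2-C9 and C3-N7 going from double to single in the product.

The partners are `C[CH:3]=[N+:7]=[N-:8]` and `COC[CH:2]=[CH2:9]`. In the diazo compound, C3 carries a methyl group and a hydrogen, and it is joined to N7, which bears the formal positive charge; N8 is the terminal nitrogen with the formal negative charge. In the alkene, C2 carries the methoxymethyl group and C9 is the unsubstituted methylene end. The product is `COC[C@@H:2]1[C@H:3](C)[N:7]=[N:8][CH2:9]1`. Its ring has five members, running C2, C3, N7, N8, C9. The two substituted carbons end up as neighbours, and the terminal nitrogen is attached to the methylene carbon. The whole thing written out is `C[CH:3]=[N+:7]=[N-:8].COC[CH:2]=[CH2:9]>>COC[C@@H:2]1[C@H:3](C)[N:7]=[N:8][CH2:9]1`. At the saddle point the reacting atoms form a ring of five atoms.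

Questions I want answered while walking along the path. How many stages does the path have? Where in the bond-changing stretch does the transition state lie? How far has each of the two new bonds come at that point? How high is the climb?

Conventions, so I do not have to look them up again: energies are given in electronic energy at B3LYP-D3(BJ)/def2-SVP in the gas phase, unless something else is named, and a barrier is counted from the complex of the two partners. Also, the bond orders are of Wiberg's kind, in the IAO basis.

Start at the reactant end and look at the two gaps that have to close, carbon to carbon and nitrogen to carbon. The computed path shows that at 4% of the stretch of the path in which the bonds change the electronic energy at B3LYP-D3(BJ)/def2-SVP in the gas phase is 6.7 kcal/mol above the complex of the two partners, with C3-C2 at 2.71 Å (bond order 0.07), N8-C9 at 2.60 Å (0.07).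

Next thing to check is the overall shape. On that, the path runs in one stage. As for the top of the profile, the transition state lies at 42% of the stretch of the path in which the bonds change. The verdict on its position: judged by how far the bond changes have come, the transition state is early.

Now the two new bonds at the top. How do they compare there? The calculation finds that at the transition state, C3-C2 and N8-C9 are about equally far along. For the midpoint of each bond change I note that C3-C2 is half changed at 52% of the stretch of the path in which the bonds change, and that N8-C9 is half changed at 55% of that stretch.

Move on past the top, toward the product end, and look again at the same two distances and their bond orders, plus the energy relative to the starting complex. There, at 74% of the stretch of the path in which the bonds change the electronic energy at B3LYP-D3(BJ)/def2-SVP in the gas phase is 0.3 kcal/mol above the complex of the two partners, with C3-C2 at 1.90 Å (bond order 0.78), N8-C9 at 1.91 Å (0.72).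

Last, the height of the climb, which I kept for the end of the walk. The geometry level's own path has a barrier in electronic energy above the complex of the two partners at B3LYP-D3(BJ)/def2-SVP in the gas phase that comes to 14.7 kcal/mol. Single points on the same geometries return a barrier in electronic energy above the complex of the two partners at ωB97M-V/def2-TZVP//B3LYP-D3(BJ)/def2-SVP in the gas phase that comes to 17.4 kcal/mol.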